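`CC(=O)[CH:4]=[N+:7]=[N-:3].CS/[CH:5]=[CH:6]/C`

An acetyl group sits on C4 of `CC(=O)[CH:4]=[N+:7]=[N-:3]`, where C4 also bears one hydrogen and is doubly bonded to N7, and N7 is doubly bonded to the terminal N3; the drawing puts a formal positive charge on N7 and a formal negative charge on N3. In the partner `CS/[CH:5]=[CH:6]/C`, C5 carries a methylthio group and C6 a methyl group, each carbon also bears one hydrogen, and the two groups stand trans across the double bond between C5 and C6. The product is the single molecule `CS[C@@H:5]1[N:3]=[N:7][C@@H:4](C(C)=O)[C@H:6]1C`. As drawn, from left to right, this step is a 1,3-dipolar cycloaddition of a diazo compound to an alkene. Two bonds form: C4-C6 joins the diazo carbon to the methyl-bearing alkene carbon, and N3-C5 joins the terminal nitrogen to the sulfur-bearing alkene carbon. C4-N7 drops to a single bond, and C6-C5 drops to a single bond. No pair of atoms bonded on the left is separated on the right. The new ring has five atoms, in the order C4, N7, N3, C5, C6, with its double bond between N7 and N3 and no formal charge. C4, C5 and C6 are each drawn with a defined configuration. The geometries come from B3LYP-D3(BJ)/def2-SVP and stay the same at both levels; the energies are electronic, in the gas phase; reaction energies are differences between the separate, relaxed molecules of the two sides. From B3LYP-D3(BJ)/def2-SVP to ωB97M-V/def2-TZVP this step's reaction energy goes from -24.7 kcal/mol to -31.0 kcal/mol; the shift is -6.3 kcal/mol. Within the class, over 719 counted steps, the shift has a median of -5.9 kcal/mol, eight of ten from -7.4 kcal/mol to -4.4 kcal/mol; among those counted, this step lies inside that span. For a further step in this class, its reaction energy at B3LYP-D3(BJ)/def2-SVP less 5.9 kcal/mol stands for the one at ωB97M-V/def2-TZVP, usually to within 1.5 kcal/mol (how far that span reaches from its median); what the margin covers is the shift's spread among the counted steps, not the error of either level. Applied to this step, the rule turns -24.7 kcal/mol into -30.6 kcal/mol (less 5.9 kcal/mol); at ωB97M-V/def2-TZVP the calculation gives -31.0 kcal/mol, a gap of 0.4 kcal/mol, inside the margin.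

How often such an estimate holds was counted on some computed cases of the class; for further cases it may hold less often.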